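Which groups sit on the reacting atoms of `C[C:7](C)=[CH:6][CH2:8][O:9][S@:5](=O)c1cccc(Cl)c1>>C[C:7](C)([CH:6]=[CH2:8])[S:5](=O)(c1cccc(Cl)c1)=[O:9]`? On the left, C7 is an alkene carbon bearing two methyl groups, and its double bond runs to C6, which bears one hydrogen. C6 is joined to C8, a methylene carbon, and C8 is joined to O9. O9 links this carbon chain to S5. S5 carries a second oxygen, drawn with a double bond, and a benzene ring with a chlorine meta to the carbon on sulfur. S5 has three neighbours here and is drawn with a defined configuration. C7 and S5 stand four bonds apart.

The step drawn here, read from left to right, is a [2,3] rearrangement of an allyl sulfinate to an allyl sulfone.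

What is the molecule on the right? It is a sulfone. S5 now has four neighbours: O9, the other oxygen, the chlorinated ring and C7, and it has no configuration mark. C7 bears S5 and three carbons. C6 still bears its one hydrogen and now ends in a double bond to C8, a terminal methylene carbon. C8 has C6 as its only neighbour apart from its two hydrogens.

Which bonds are new and which are gone? C7-S5 forms, joining the dimethyl-substituted alkene carbon to sulfur. C8-O9 breaks, leaving O9 bound to sulfur alone.

Which bonds differ in order between the two drawings? C7-C6 drops to a single bond. C6-C8 rises to a double bond. O9-S5 rises to a double bond.

By reaction energy is meant the difference between the reactant and the product, each at its lowest located minimum; the geometries come from B3LYP-D3(BJ)/def2-SVP and stay the same at both levels; electronic energies in the gas phase are used throughout.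

From M06-2X/def2-TZVP to ωB97M-V/def2-TZVP this step's reaction energy goes from -5.6 kcal/mol to -7.9 kcal/mol: the reaction energy shifts by -2.3 kcal/mol.

Among the 98 steps counted for this class, the median shift is -2.1 kcal/mol, with eight of ten between -2.4 kcal/mol and -1.8 kcal/mol; this step, not one of those counted, lies inside that span.

On a further step of the class, the estimate of the reaction energy at ωB97M-V/def2-TZVP is the value at M06-2X/def2-TZVP less 2.1 kcal/mol, allowing 0.3 kcal/mol (how far that span reaches from its median); such a margin covers the move from one level to the other and says nothing of the error left at the second.

This step by the rule: -5.6 kcal/mol less 2.1 kcal/mol comes to -7.7 kcal/mol, against -7.9 kcal/mol at ωB97M-V/def2-TZVP, 0.2 kcal/mol away, inside the margin; taken over unchanged, the value at M06-2X/def2-TZVP would lie 2.3 kcal/mol from the one at ωB97M-V/def2-TZVP.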